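`C[C:3](=[O:4])[N:2](C(F)F)[Si:1](C)(C)C`

A: One bond forms, Si1-O4, and one breaks, Si1-N2. Alongside them, N2-C3 rises to a double bond and C3-O4 drops to a single bond. Written out for one member, the step is `C[C:3](=[O:4])[N:2](C(F)F)[Si:1](C)(C)C>>C/[C:3]([O:4][Si:1](C)(C)C)=[N:2]\C(F)F`.

B: So the trimethylsilyl group moves from nitrogen to oxygen. What lies between those two atoms?

A: C3 and nothing else. In the reactant the atoms run Si1, N2, C3, O4 in a row. In the product Si1 sits on O4, and N2 and O4 both remain bonded to C3. It is a shift within one molecule, with a single reactant and a single product.

B: And what varies from member to member?

A: The group on N2, directly on the atom that Si1 leaves. The six reactants are difluoromethyl, `CC(=O)N(C(F)F)[Si](C)(C)C`; propyl, `CCCN(C(C)=O)[Si](C)(C)C`; methoxymethyl, `COCN(C(C)=O)[Si](C)(C)C`; trifluoromethyl, `CC(=O)N(C(F)(F)F)[Si](C)(C)C`; 4-pyridyl, `CC(=O)N(c1ccncc1)[Si](C)(C)C`; and acetoxymethyl, `CC(=O)OCN(C(C)=O)[Si](C)(C)C`.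

B: Does any change touch the other reacting atoms?

A: Apart from N2, none does. Si1 carries three methyl groups and C3 carries one methyl group in all six.

B: How do the groups sort as drawn?

A: In every member a carbon atom is bonded to N2. In difluoromethyl and trifluoromethyl that carbon bears two and three fluorines. In methoxymethyl and acetoxymethyl it is a methylene carbon bearing an oxygen. Propyl is a plain chain, and 4-pyridyl places a ring carbon on N2.

B: That gives us open questions. How high is the climb for each member? Does the reaction energy move along with it? What about the charge on N2, or the Si1-O4 distance at the transition state?

A: Barriers first. The level is ωB97M-V/def2-TZVP//B3LYP-D3(BJ)/def2-SVP in the gas phase and the energies are given in electronic energy, unless something else is named; a barrier is counted from the reactant at its lowest located minimum. The lowest barrier in electronic energy above the reactant at its lowest located minimum at ωB97M-V/def2-TZVP//B3LYP-D3(BJ)/def2-SVP in the gas phase in the series is 13.5 kcal/mol, for the trifluoromethyl member.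

B: Then the difluoromethyl and propyl groups?

A: The barrier in electronic energy above the reactant at its lowest located minimum at ωB97M-V/def2-TZVP//B3LYP-D3(BJ)/def2-SVP in the gas phase for the difluoromethyl member, 16.2 kcal/mol, and that for the propyl member, 15.8 kcal/mol, are about the same.

B: The 4-pyridyl and acetoxymethyl groups?

A: The barrier in electronic energy above the reactant at its lowest located minimum at ωB97M-V/def2-TZVP//B3LYP-D3(BJ)/def2-SVP in the gas phase for the 4-pyridyl member, 15.2 kcal/mol, and that for the acetoxymethyl member, 16.0 kcal/mol, are about the same.

B: That leaves methoxymethyl.

A: The calculation assigns it a barrier of 17.2 kcal/mol in electronic energy above the reactant at its lowest located minimum at ωB97M-V/def2-TZVP//B3LYP-D3(BJ)/def2-SVP in the gas phase for the methoxymethyl member. The six barriers span a range of 3.7 kcal/mol between the lowest and the highest value of the barrier in electronic energy above the reactant at its lowest located minimum at ωB97M-V/def2-TZVP//B3LYP-D3(BJ)/def2-SVP in the gas phase in the series.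

B: Next the two sides of the reaction. What separates reactant and product in each case?

A: Start with the fluorine pair, where the calculation reaches a reaction energy of 1.1 kcal/mol in electronic energy between the separate, relaxed molecules of the two sides at ωB97M-V/def2-TZVP//B3LYP-D3(BJ)/def2-SVP in the gas phase for the difluoromethyl member. The second of that pair stands at a reaction energy of -4.1 kcal/mol in electronic energy between the separate, relaxed molecules of the two sides at ωB97M-V/def2-TZVP//B3LYP-D3(BJ)/def2-SVP in the gas phase for the trifluoromethyl member. The plain chain comes to a reaction energy of 2.6 kcal/mol in electronic energy between the separate, relaxed molecules of the two sides at ωB97M-V/def2-TZVP//B3LYP-D3(BJ)/def2-SVP in the gas phase for the propyl member. Of the groups with oxygen on the methylene carbon, one gives a reaction energy of 4.3 kcal/mol in electronic energy between the separate, relaxed molecules of the two sides at ωB97M-V/def2-TZVP//B3LYP-D3(BJ)/def2-SVP in the gas phase for the methoxymethyl member. The other gives a reaction energy of 3.4 kcal/mol in electronic energy between the separate, relaxed molecules of the two sides at ωB97M-V/def2-TZVP//B3LYP-D3(BJ)/def2-SVP in the gas phase for the acetoxymethyl member. The ring comes out with a reaction energy of -0.8 kcal/mol in electronic energy between the separate, relaxed molecules of the two sides at ωB97M-V/def2-TZVP//B3LYP-D3(BJ)/def2-SVP in the gas phase for the 4-pyridyl member.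

B: Does the reaction energy go along with the barrier here?

A: Among the six members, in every pair that differs in both, the lower barrier in electronic energy above the reactant at its lowest located minimum at ωB97M-V/def2-TZVP//B3LYP-D3(BJ)/def2-SVP in the gas phase goes with the lower reaction energy between the separate, relaxed molecules of the two sides; in one further pair the barrier differs though the reaction energy does not.

B: Now the transition state. Where does it stand on the path between the two sides?

A: Charges are IAO charges and bond orders are Wiberg bond orders in the IAO basis, at B3LYP-D3(BJ)/def2-SVP. The transition state is central in all six members.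

B: Then the charges. Take N2, the atom that Si1 leaves.

A: The saddle points carry -0.42 e on N2 at the transition state of the difluoromethyl member, -0.43 e on N2 at the transition state of the trifluoromethyl member and -0.36 e on N2 at the transition state of the propyl member. The remaining three carry -0.40 e on N2 at the transition state of the methoxymethyl member, -0.39 e on N2 at the transition state of the acetoxymethyl member and -0.36 e on N2 at the transition state of the 4-pyridyl member.

B: Does the charge on N2 go along with the barrier here?

A: Among the six members, in four of the six pairs that differ in both, the lower barrier in electronic energy above the reactant at its lowest located minimum at ωB97M-V/def2-TZVP//B3LYP-D3(BJ)/def2-SVP in the gas phase goes with the more negative charge on N2 at the transition state, in the other two with the less negative: the two do not go one way together; in two further pairs the barrier differs though that charge does not.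

B: Now the bond lengths at the transition state.

A: The optimised structures have Si1-O4 at 1.99 Å and Si1-N2 at 2.10 Å at the transition state of the difluoromethyl member, Si1-O4 at 2.07 Å and Si1-N2 at 2.08 Å at the transition state of the trifluoromethyl member and Si1-O4 at 1.98 Å and Si1-N2 at 2.05 Å at the transition state of the propyl member. The remaining three have Si1-O4 at 1.98 Å and Si1-N2 at 2.07 Å at the transition state of the methoxymethyl member, Si1-O4 at 1.99 Å and Si1-N2 at 2.06 Å at the transition state of the acetoxymethyl member and Si1-O4 at 2.02 Å and Si1-N2 at 2.07 Å at the transition state of the 4-pyridyl member.

B: Does the Si1-O4 distance at the transition state go along with the barrier here?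

A: Among the six members, in every pair that differs in both, the lower barrier in electronic energy above the reactant at its lowest located minimum at ωB97M-V/def2-TZVP//B3LYP-D3(BJ)/def2-SVP in the gas phase goes with the longer Si1-O4 distance at the transition state; in two further pairs the barrier differs though that distance does not.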